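In `COc1ccc([CH2:3][C:7](=[O:4])[N-:9][Br:6])cc1` the carbonyl carbon C7 carries O4, the methylene carbon C3 and N9, and N9 carries Br6 and the formal negative charge. C3 in turn bears the 4-methoxyphenyl group. In `COC(=O)c1ccc([CH2:3][C:7](=[O:4])[N-:9][Br:6])cc1` the same core stands, and C3 bears the 4-(methoxycarbonyl)phenyl group. The two rings differ in the substituent para to C3: a methoxy group in one, an ester group in the other.

Which bonds change? The step as drawn is `COc1ccc([CH2:3][C:7](=[O:4])[N-:9][Br:6])cc1>>COc1ccc([CH2:3][N:9]=[C:7]=[O:4])cc1.[Br-:6]`. C3-N9 forms, C3-C7 breaks and N9-Br6 breaks, with bromide leaving, and C7-N9 rises to a double bond. C3 gains one bond and loses another, and the group on C3 is the one that varies. The substituent itself stands further off, on the ring.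

What should such a change do to the barrier? The forecaster reasoned that C3 would carry partial positive character at the transition state. It expected groups that push density toward C3 to lower the barrier. The methoxy group should push density that way, and the ester group should pull it away. The ester group should also stabilise the anionic reactant. The forecaster expected the 4-methoxyphenyl member to have the lower barrier. The forecaster expected a clear gap that the methylene and the continuum solvent would damp.

Energies are given in electronic energy at ωB97M-V/def2-TZVP//B3LYP-D3(BJ)/ma-def2-SVP (with p functions on hydrogen) in a conductor-like polarizable continuum model of water, unless something else is named, and a barrier is counted from the reactant at its lowest located minimum; the geometries were optimised in that medium too. On the two barriers, the blind forecast that the 4-methoxyphenyl member would have the lower barrier holds: the barrier in electronic energy above the reactant at its lowest located minimum at ωB97M-V/def2-TZVP//B3LYP-D3(BJ)/ma-def2-SVP (with p functions on hydrogen) in a conductor-like polarizable continuum model of water for the 4-(methoxycarbonyl)phenyl member, 19.8 kcal/mol, is higher than that for the 4-methoxyphenyl member, 18.7 kcal/mol. The blind forecast of 2.0 kcal/mol for the gap by which the 4-methoxyphenyl member would lie below the other, both barriers taken in electronic energy above the reactant at its lowest located minimum at ωB97M-V/def2-TZVP//B3LYP-D3(BJ)/ma-def2-SVP (with p functions on hydrogen) in a conductor-like polarizable continuum model of water, came out 0.9 kcal/mol too large, which counts as a hit. From one member to the other, the barrier in electronic energy above the reactant at its lowest located minimum at ωB97M-V/def2-TZVP//B3LYP-D3(BJ)/ma-def2-SVP (with p functions on hydrogen) in a conductor-like polarizable continuum model of water of the 4-(methoxycarbonyl)phenyl member lies 1.1 kcal/mol above that of the 4-methoxyphenyl member.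

What do the transition states look like, bond by bond? C3 bears the group that differs. The bond to ask about next is the forming one, C3-N9. In the calculation, C3-N9 at the transition state of the 4-(methoxycarbonyl)phenyl member, 2.12 Å, is shorter than that bond at the transition state of the 4-methoxyphenyl member, 2.16 Å.

And the two breaking bonds, C3-C7 and N9-Br6? The optimised structures have C3-N9 at 2.16 Å and C3-C7 at 1.78 Å and N9-Br6 at 2.56 Å at the transition state of the 4-methoxyphenyl member, and C3-N9 at 2.12 Å and C3-C7 at 1.79 Å and N9-Br6 at 2.57 Å at the transition state of the 4-(methoxycarbonyl)phenyl member. The bond orders are of Wiberg's kind, in the IAO basis, at B3LYP-D3(BJ)/ma-def2-SVP (with p functions on hydrogen). Bond by bond, the two members are about the same in the C3-C7 distance, the N9-Br6 distance, the share of its change in bond order that C3-N9 has made, the share of its change in bond order that C3-C7 has made and the share of its change in bond order that N9-Br6 has made, all at the transition state.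

How do the bonds stand against each other within each member? N9-Br6 is further along than C3-N9 at the transition state of the 4-methoxyphenyl member, and C3-C7 is further along than C3-N9 at the transition state of the 4-methoxyphenyl member. At the transition state of the 4-methoxyphenyl member, C3-C7 is less advanced than N9-Br6. Turning to the ester-bearing ring, N9-Br6 is further along than C3-N9 at the transition state of the 4-(methoxycarbonyl)phenyl member, and at the transition state of the 4-(methoxycarbonyl)phenyl member, C3-C7 is less advanced than N9-Br6.

Where on the path does the saddle point sit? The transition state is central in both members.

Where does the step end? The reaction energy in electronic energy between the separate, relaxed molecules of the two sides at ωB97M-V/def2-TZVP//B3LYP-D3(BJ)/ma-def2-SVP (with p functions on hydrogen) in a conductor-like polarizable continuum model of water for the 4-(methoxycarbonyl)phenyl member, -34.6 kcal/mol, is higher than that for the 4-methoxyphenyl member, -36.1 kcal/mol.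

One comparison of the barriers remains, at the level of the geometries. The barrier in electronic energy above the reactant at its lowest located minimum at B3LYP-D3(BJ)/ma-def2-SVP (with p functions on hydrogen) in a conductor-like polarizable continuum model of water for the 4-(methoxycarbonyl)phenyl member, 15.5 kcal/mol, is higher than that for the 4-methoxyphenyl member, 13.5 kcal/mol.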